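Start with the drawing of the acetyl member: `C/[N+:4]([CH2-:5])=[CH:3]/[C:1](C)=O.C[C:2](C(F)(F)F)=[CH2:6]>>C[N:4]1[CH2:5][C@@:2](C)(C(F)(F)F)[CH2:6][C@@H:3]1[C:1](C)=O`. The dipole `[CH2-:5]/[N+:4](C)=[CH:3]\[C:1](C)=O` has a methylene end at C5, a nitrogen N4 carrying a methyl group in the middle, and at its other end C3, which bears the acetyl group through the carbonyl carbon C1. The alkene `[CH2:6]=[C:2](C)C(F)(F)F` has a bare methylene end at C6, while C2 holds a methyl group and a trifluoromethyl group. Two bonds form, C3-C6 and C5-C2. The product is a five-membered ring with one nitrogen in it. The second dipole, `[CH2-:5]/[N+:4](C)=[CH:3]\CC`, keeps all of this and carries an ethyl group on C3 in place of the acetyl group. The alkene is the same in both members. The one change sits directly on an atom that gains a bond.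

The forecaster reasoned that the acetyl group would pull electron density out of the dipole and lower its donor orbital. It thought that the trifluoromethyl alkene would be electron-poor and would need a dipole able to give electrons. The forecaster argued that a carbonyl on the dipole would widen the frontier gap, and that an ethyl group would slightly raise the donor orbital. The forecaster expected the ethyl member to have the lower barrier and guessed a definite size for the gap.

Unless something else is named, an energy here is an electronic energy at ωB97M-V/def2-TZVP on geometries from B3LYP-D3(BJ)/def2-SVP in the gas phase and a barrier is counted from the separated molecules. The blind forecast that the ethyl member would have the lower barrier holds: the barrier in electronic energy above the separated molecules at ωB97M-V/def2-TZVP//B3LYP-D3(BJ)/def2-SVP in the gas phase for the acetyl member, 1.9 kcal/mol, is higher than that for the ethyl member, -2.2 kcal/mol. As for the size of the gap, the blind forecast of 3.0 kcal/mol for the gap by which the ethyl member would lie below the other, both barriers taken in electronic energy above the separated molecules at ωB97M-V/def2-TZVP//B3LYP-D3(BJ)/def2-SVP in the gas phase, came out 1.1 kcal/mol too small, which counts as a hit. In the calculation, the barrier in electronic energy above the separated molecules at ωB97M-V/def2-TZVP//B3LYP-D3(BJ)/def2-SVP in the gas phase of the ethyl member lies 4.1 kcal/mol below that of the acetyl member.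

Now the transition states of the two members. The bond orders are of Wiberg's kind, in the IAO basis and the charges are IAO charges, at B3LYP-D3(BJ)/def2-SVP. The transition state is early in both members. The bond to ask about is C3-C6, on the carbon that carries the varied group, and beside it C5-C2. Looking at how far the bonds have come, the mean share of their change in bond order that the two forming bonds have made at the transition state of the ethyl member, 16%, is smaller than that at the transition state of the acetyl member, 30%. Bond by bond, at the transition state of the ethyl member, C3-C6 and C5-C2 are about equally far along. How evenly do the two bonds change in each member? The synchronicity at the transition state of the ethyl member, 0.88, is smaller than that at the transition state of the acetyl member, 0.94.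

Where the step ends comes next. The reaction energy in electronic energy between the separate, relaxed molecules of the two sides at ωB97M-V/def2-TZVP//B3LYP-D3(BJ)/def2-SVP in the gas phase for the ethyl member, -74.9 kcal/mol, is lower than that for the acetyl member, -56.9 kcal/mol. For a second look at the barriers, the barrier in electronic energy above the separated molecules at B3LYP-D3(BJ)/def2-SVP in the gas phase for the acetyl member, -2.8 kcal/mol, is higher than that for the ethyl member, -6.6 kcal/mol.

Back at the transition state, what charge do the reacting atoms carry? On the carbon with the varied group, the charge on C3 at the transition state of the ethyl member, -0.14 e, is more positive than that at the transition state of the acetyl member, -0.17 e. On the two alkene carbons, the two members are about the same in the charge on C6 and the charge on C2, all at the transition state. At the methylene end of the dipole, the charge on C5 at the transition state of the acetyl member, -0.20 e, is more positive than that at the transition state of the ethyl member, -0.32 e.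

Does the charge on C5 go along with the barrier in this pair?

In this pair the lower barrier in electronic energy above the separated molecules at ωB97M-V/def2-TZVP//B3LYP-D3(BJ)/def2-SVP in the gas phase goes with the more negative charge on C5 at the transition state.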